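Whoever forecast this step could see the structures, the bonds that change, the level and the medium, and could see no number from the calculation. The step as drawn is `COC/[CH:4]=[CH:1]/[CH:2]=[CH2:6].FC(F)C[CH:8]=[O:3]>>COC[C@H:4]1[CH:1]=[CH:2][CH2:6][C@H:8](CC(F)F)[O:3]1`. The step drawn here, read from left to right, is a hetero-Diels-Alder reaction of a diene with a heterodienophile. Partner A is `[CH2:6]=[CH:2]/[CH:1]=[CH:4]/COC`, which bears C1, C2, C4 and C6, and partner B is `[O:3]=[CH:8]CC(F)F`, which bears O3 and C8.

The drawing alone settles a good deal. The chain of partner A runs C4, C1, C2, C6, with double bonds at C4-C1 and C2-C6. C4 carries the methoxymethyl group, and C6 is a methylene end. In partner B, C8 carries the difluoroethyl chain and is doubly bonded to O3. C6-C8 and C4-O3 are the two new bonds. C2-C1 rises to a double bond, while C6-C2 and C1-C4 each drop to a single bond. C8-O3 also drops to a single bond. The product is a six-membered ring of O3, C4, C1, C2, C6 and C8, with its side chains on C4 and C8, the two ring carbons joined to O3.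

The forecaster reasoned that an unactivated aldehyde would be a poor dienophile. It judged that the fluorines one carbon away from C8 would lower the aldehyde's acceptor level only mildly. It expected the methoxymethyl group to raise the diene's donor orbital only slightly. The forecaster reasoned that forming a carbon-oxygen bond through a six-membered array should cost a higher intrinsic barrier than an all-carbon case. It assumed that joining two molecules would add a large entropic penalty. From those terms the forecaster inferred a figure for the free-energy barrier.

The forecaster reasoned that C6-C8 should be the more advanced of the two new bonds. It argued that the terminal carbon C6 would be the better donor end and that the carbonyl carbon C8 would be the acceptor. It expected the oxygen end at the substituted carbon C4 to trail, with C4-O3 noticeably longer than C6-C8. The forecaster guessed a length for each bond on those lines. It judged the geometry to be committed enough to the ring for a central transition state.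

Now to the energies: here the level is ωB97M-V/def2-TZVP//B3LYP-D3(BJ)/def2-SVP in the gas phase, energies are told in free energy (low modes after Grimme, 1 atm) and a barrier is measured from the separated molecules, save where something else is named. The path computed for this step runs through the exo saddle point, though the endo one is lower in energy. Across the step as a whole there is a reaction energy of -10.4 kcal/mol in free energy (low modes after Grimme, 1 atm) between the separate, relaxed molecules of the two sides at ωB97M-V/def2-TZVP//B3LYP-D3(BJ)/def2-SVP in the gas phase. The path runs in one stage. How high is the climb? For this step the calculation gives a barrier of 40.1 kcal/mol in free energy (low modes after Grimme, 1 atm) above the separated molecules at ωB97M-V/def2-TZVP//B3LYP-D3(BJ)/def2-SVP in the gas phase. The blind forecast of 36.0 kcal/mol for the barrier in free energy (low modes after Grimme, 1 atm) above the separated molecules at ωB97M-V/def2-TZVP//B3LYP-D3(BJ)/def2-SVP in the gas phase proved 4.1 kcal/mol too low.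

The geometry of the saddle point comes next. On the carbon-carbon side the optimised structures have C6-C8 measuring 1.55 Å at the product end of the path and C6-C8 measuring 2.04 Å at the transition state. The forecast of 2.05 Å for C6-C8 proved 0.01 Å too long, which counts as a hit. The oxygen side shows C4-O3 measuring 1.43 Å at the product end of the path and C4-O3 measuring 2.10 Å at the transition state. The forecast of 2.25 Å for C4-O3 proved 0.15 Å too long, which counts as a hit.

A second measure of these bonds needs its terms defined: bond orders are Wiberg bond orders in the IAO basis and charges are IAO charges, at B3LYP-D3(BJ)/def2-SVP. Between the frontier orbitals of the two molecules, the gap from the HOMO of partner A to the LUMO of partner B at B3LYP-D3(BJ)/def2-SVP, 5.3 eV, is smaller than the gap from the HOMO of partner B to the LUMO of partner A at B3LYP-D3(BJ)/def2-SVP, 6.5 eV. Charge passes between them on the way up: partner A has given up 0.24 e of charge at the transition state, and partner B has taken up 0.24 e of charge at the transition state.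

What of the bonds themselves? The new bonds stand at a C6-C8 bond order of 0.47 at the transition state and a C4-O3 bond order of 0.30. Along the chain of partner A the structure has a C2-C1 bond order of 1.42, a C6-C2 bond order of 1.41 and a C1-C4 bond order of 1.45. The carbon-oxygen bond of partner B has a C8-O3 bond order of 1.44.

How far have the two new bonds come? C6-C8 has covered 48% of the way to its product bond order, and C4-O3 has covered 32% of the way to its product bond order. The two forming bonds have made 40% of their change in bond order on average. The same structure has a synchronicity of 0.81 at the transition state. The blind forecast that the transition state would be central does not hold: the saddle point is early.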